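Start with the groups you can read off the structures. The molecule on the left is `Cl[C:2]1=[CH:3][CH2:4]O[CH2:6]1`, a ring of five atoms: C2, C3, C4, C6 and one oxygen. Chlorine sits on C2, next to C6, and C3 carries one hydrogen, next to C4. The whole step is drawn like this: `Cl[C:2]1=[CH:3][CH2:4]O[CH2:6]1>>Cl[c:2]1[cH:3][cH:4]o[cH:6]1.[H][H]`. The step drawn here, read from left to right, is a loss of dihydrogen from a five-membered ring (a 1,4-elimination across the ring).

What flanks the ring oxygen? C4 stands on one side and C6 on the other, and each is a methylene carbon with two hydrogens. One hydrogen on each of these carbons gets a name here: H4 on C4, H6 on C6. Which bonds break? Two of them: C4-H4 and C6-H6. Which bond forms? H4-H6 is the new bond, and it makes the other product, `[H][H]`, out of those two named hydrogens.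

Now look at the carbon framework. On the left, C2-C3 is the one double bond of the ring, and it drops to a single bond. What takes its place? C3-C4 rises to a double bond, and C2-C6 rises to a double bond. The ring oxygen stays bonded to C4 and C6 on both sides of the arrow.

And what do you have on the right? The new ring is a furan, `Cl[c:2]1[cH:3][cH:4]o[cH:6]1`, in which C4 and C6 each bear one hydrogen, C3 bears its hydrogen as on the left, and C2 bears the chlorine.

B3LYP-D3(BJ)/def2-SVP, gas phase, for energies, geometries and harmonic frequencies alike; in this class one molecule passes through the saddle point, and both barriers count from the reactant at its lowest located minimum. Vibrations keep half a quantum each even at absolute zero: the zero-point energy; its change on the way to the saddle point goes into the barrier. In electronic energy 52.6 kcal/mol, with zero-point energy 48.1 kcal/mol: this reaction's correction comes to -4.5 kcal/mol. Over 159 counted reactions of the class: a median of -4.6 kcal/mol, -5.1 kcal/mol to -4.5 kcal/mol for four in five. Among these reactions a correction of -4.6 kcal/mol brought the electronic barrier to the one with zero-point energy, within a margin of 0.5 kcal/mol, in at least four cases in five. For this reaction the median correction gives 48.0 kcal/mol, the computed barrier 48.1 kcal/mol: a gap of 0.1 kcal/mol, inside the margin.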